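`CC(C)[C:6]#[N+:9][O-:5].CC[C:1]#[C:8]C`

Two bonds have to be made, C6-C1 and O5-C8, and the drawing marks no bond as breaking outright: `CC(C)[C:6]#[N+:9][O-:5].CC[C:1]#[C:8]C>>CC[c:1]1[c:6](C(C)C)[n:9][o:5][c:8]1C`. As drawn, from left to right, this step is a 1,3-dipolar cycloaddition of a nitrile oxide to an alkyne. The nitrile oxide is `CC(C)[C:6]#[N+:9][O-:5]`: C6 is triply bonded to N9, N9 carries a formal plus charge, and O5, bonded to N9, carries a formal minus charge. An isopropyl group sits on C6, the carbon end of this unit. The alkyne is `C[C:8]#[C:1]CC`, with its triple bond between C1 and C8, an ethyl group on C1 and a methyl group on C8. Both alkyne carbons carry a carbon group and neither carries a hydrogen. The product is `CC[c:1]1[c:6](C(C)C)[n:9][o:5][c:8]1C`, an isoxazole, whose five-membered ring runs C1, C6, N9, O5, C8 and back to C1 and carries no formal charge. C6-N9 and C1-C8, both drawn triple in the reactants, are ring bonds in the product. As drawn, the ethyl-bearing carbon ends up next to the isopropyl-bearing carbon, and the methyl-bearing carbon ends up next to the ring oxygen. All barriers rest on electronic energies from B3LYP-D3(BJ)/def2-SVP; a barrier is counted from the separated molecules; a solvent model enters by single points alone, on the geometries optimised in the gas phase. The barrier of this step is 12.1 kcal/mol in the gas phase, 14.1 kcal/mol in a conductor-like polarizable continuum model of acetonitrile: a change of +2.0 kcal/mol. In the class as counted, 285 steps, the shift of the barrier has +2.0 kcal/mol as its median and +1.1 kcal/mol to +2.9 kcal/mol as the span of eight in ten; this step is one of the counted; it lies within that span. For a further step that belongs to this class, the barrier in the conductor-like model of acetonitrile is estimated as the one in the gas phase plus 2.0 kcal/mol; the margin that goes with the estimate is 0.9 kcal/mol, the farthest that the span runs from its median; the margin is on the shift alone, not on how true the continuum model is. Put to this step, the rule gives 12.1 kcal/mol plus 2.0 kcal/mol, or 14.1 kcal/mol: to the tenth the barrier computed in the conductor-like model of acetonitrile; without the 2.0 kcal/mol of the rule the gap is 2.0 kcal/mol.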